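Which bonds change when these two molecules combine, and what barrier does the step have?

Look at the groups on the reacting atoms in the drawing: `[CH:5]#[N+:4][CH2-:7].c1ccc(C[CH:9]=[CH2:2])cc1>>c1ccc(C[C@H:9]2[CH:5]=[N:4][CH2:7][CH2:2]2)cc1`. The step drawn here, read from left to right, is a 1,3-dipolar cycloaddition of a nitrile ylide to an alkene.

The ylide is a chain of three heavy atoms. C5 at one end carries one hydrogen and a triple bond to N4, which bears the formal positive charge. C7 at the other end is a methylene carbon with the formal negative charge, joined to N4 by a single bond. In the alkene, C2 is a terminal methylene carbon, and C9 carries one hydrogen and a benzyl group. Two bonds form: C5-C9 joins the hydrogen-bearing end of the ylide to the substituted alkene carbon, and C7-C2 joins the methylene end to the terminal alkene carbon. C9-C2 drops to a single bond, and the triple bond at C5 becomes a carbon-nitrogen double bond. The product is neutral, with a five-membered ring of one nitrogen and four carbons, and C9 is a drawn stereocentre bearing the benzyl group.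

The zero of every barrier is the separated molecules; every structure stays as optimised in the gas phase; a solvent model changes the energy alone; the level is B3LYP-D3(BJ)/def2-SVP throughout, and the kind of energy is electronic. This step's barrier is 4.4 kcal/mol in the gas phase and 7.0 kcal/mol in a conductor-like polarizable continuum model of acetonitrile; the shift with the change of medium is +2.6 kcal/mol. Looking at all 166 counted steps of this class, the shifts centre on a median of +1.8 kcal/mol, with eight of ten inside +0.8 kcal/mol to +2.7 kcal/mol; this step belongs to those counted and lies within that span. Turning to a further step of this class, the barrier in the conductor-like model of acetonitrile is estimated as the one in the gas phase plus 1.8 kcal/mol; the margin on that is 1.0 kcal/mol, the farthest that the span runs from its median; the margin takes up the spread of the shift: how near a continuum model comes to a real solvent is another matter; with 1.0 kcal/mol of margin on 1.8 kcal/mol, eight cases of ten share the sign of the shift, while its size runs from +0.8 kcal/mol to +2.7 kcal/mol. On the present step 4.4 kcal/mol plus 1.8 kcal/mol comes out at 6.2 kcal/mol; the calculation in the conductor-like model of acetonitrile gives 7.0 kcal/mol, a distance of 0.8 kcal/mol, inside the margin; without the 1.8 kcal/mol of the rule the gap is 2.6 kcal/mol.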